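`O=C(C(F)(F)F)/[CH:2]=[S+:3]/[O-:4].C[C:8](C)=[CH:1]CC#N`

Two bonds have to be made on this board, C2-C1 and O4-C8, and here is the reaction as we draw it: `O=C(C(F)(F)F)/[CH:2]=[S+:3]/[O-:4].C[C:8](C)=[CH:1]CC#N>>C[C:8]1(C)[O:4][S:3][C@H:2](C(=O)C(F)(F)F)[C@H:1]1CC#N`. Of the bonds already there, C2-S3 drops to a single bond and C1-C8 drops to a single bond, and neither of the two is cut through. As drawn, from left to right, this step is a 1,3-dipolar cycloaddition of a sulfine (a thiocarbonyl oxide) to an alkene. This sulfine has two forms, and this step starts from the one with the larger group on carbon across from the oxygen; its barrier and reaction energy count from that form alone.

Let us walk round the partners slowly. In `O=C(C(F)(F)F)/[CH:2]=[S+:3]/[O-:4]` we have a chain of three atoms, C2, S3 and O4, with S3 in the middle carrying the formal positive charge and O4 carrying the formal negative charge. C2 has one hydrogen and a carbonyl group, and that carbonyl carbon holds the trifluoromethyl group. In `C[C:8](C)=[CH:1]CC#N` the double bond runs between C8 and C1. C8 holds two methyl groups, and C1 holds one hydrogen and the cyanomethyl group. The drawing pairs the atoms for us: C2 bonds to the carbon with the cyanomethyl group, and O4 bonds to the carbon with the two methyl groups.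

The result is `C[C:8]1(C)[O:4][S:3][C@H:2](C(=O)C(F)(F)F)[C@H:1]1CC#N`. That product is a five-membered ring. Going round it we pass C8, O4, S3, C2 and C1 and return to C8. The formal charges have gone, and the cyano group and the carbonyl group stand outside the ring. The path we follow is the exo one, with cyanomethyl as the reference group on the alkene, and it is s-trans at the carbonyl group on C2.

Two things are open, the height of the climb and its place on the path, and we take them as we come to them. For the numbers, here the level is B3LYP-D3(BJ)/def2-SVP in the gas phase, energies are told in electronic energy and a barrier is measured from the complex of the two partners, save where something else is named, and by bond order is meant the Wiberg bond order in the IAO basis. The path runs in one stage.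

Look at the pair C2 and C1 and the pair O4 and C8: once 24% of the stretch of the path in which the bonds change lies behind, the electronic energy at B3LYP-D3(BJ)/def2-SVP in the gas phase has come to 9.8 kcal/mol above the complex of the two partners; C2-C1 measures 2.50 Å (bond order 0.14), O4-C8 measures 2.51 Å (0.10).

Where does the transition state lie? The transition state comes at 47% of the stretch of the path in which the bonds change.

How high does it stand? The calculation finds a barrier that comes to 12.6 kcal/mol in electronic energy above the complex of the two partners at B3LYP-D3(BJ)/def2-SVP in the gas phase. Beside it stands a barrier that comes to 20.6 kcal/mol in electronic energy above the complex of the two partners at ωB97M-V/def2-TZVP//B3LYP-D3(BJ)/def2-SVP in the gas phase.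

How far have the bond changes come at that point? Judged by how far the bond changes have come at the transition state, 33% on average (under 40% early, over 60% late), the transition state is early; the per cent of the stretch says where it lies on the way, which is another measure.

Back to the same two pairs, C2 with C1 and O4 with C8: once 50% of the stretch of the path in which the bonds change lies behind, the electronic energy at B3LYP-D3(BJ)/def2-SVP in the gas phase has come to 12.5 kcal/mol above the complex of the two partners; C2-C1 measures 2.18 Å (bond order 0.41), O4-C8 measures 2.22 Å (0.30).

The path goes on beyond the point at 50% of that stretch: the energy there is still 46.4 kcal/mol above the minimum at the product end of the path. The step as a whole has a -33.9 kcal/mol reaction energy in electronic energy between the minima at the two ends of the path at B3LYP-D3(BJ)/def2-SVP in the gas phase.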